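Read from the structures, the reaction is `n1[nH]nnc1-c1[c:2](nc(nc1)-c1ccccc1OCC=C)[O-:6].[CH3:7][Br:4]>>C(COc1ccccc1-c1n[c:2](c(-c2n[nH]nn2)cn1)[O:6][CH3:7])=C.[Br-:4]`. The central ring of the substrate is six-membered and holds two nitrogens, and the carbon between those nitrogens bears a phenyl ring with an allyloxy group. On C2 of this ring sits O6, which carries the formal negative charge; one neighbour of C2 is a ring nitrogen, the other a ring carbon bearing the tetrazole ring. In the bromomethane, C7 bears three hydrogens and Br4. Between the two sides O6-C7 forms and C7-Br4 breaks, and bromide is left as the second product. The step is a substitution of halide by an aryloxide.

How high is the saddle point between these two sides, and does one number say it? Throughout, the measure is gas-phase electronic energy, from the isolated molecules, unless noted. A neural network potential named OrbMol v2 supplied the geometries and energies. In these terms the step has a 3.9 kcal/mol barrier, in electronic energy, above the separate molecules. The path was traced from one initial conformer.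

What changes when vibrations enter the count? The treatment of low modes after Grimme places the entropy of each vibration between that of a harmonic oscillator and that of a free rotor, closer to the rotor the softer the vibration, while zero-point energy and enthalpy stay harmonic. In free energy (298 K and 1 atm, Grimme's treatment of low modes), the barrier counted from the separate molecules lies 12.3 kcal/mol higher than in electronic energy. The step then carries a 16.2 kcal/mol barrier, in free energy, above the separated molecules.

A further question concerns the zero. The two reactants can be taken apart from each other or as the pair they form in contact, and each of these is a zero of its own. What does the step cost from the pair? The computation finds a 14.4 kcal/mol barrier, in electronic energy, above the complex of both partners. The electronic barrier is 10.5 kcal/mol higher from the complex of the two partners than from the separate molecules. Beside that number stands a 16.1 kcal/mol barrier, in free energy, above the partners' complex. The potential imitates ωB97M-V in def2-TZVPD.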